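How high is the barrier of this step, and what do I allow for on a next step of its kind?

Let us start with what sits at the reacting atoms. In `CC[S:4]C`, ethyl methyl sulfide, the sulfur S4 carries an ethyl group and a methyl group. In `Clc1ccc([C:3](=[O:8])[O:2][OH:5])cc1`, a peracid, the reacting atoms form a chain: O8 is double-bonded to C3, C3 is singly bonded to O2, O2 is bonded to O5, and O5 is bonded to H5. C3 also carries a benzene ring, and that ring has a chlorine atom at the position opposite C3. Drawn whole, the step is `CC[S:4]C.Clc1ccc([C:3](=[O:8])[O:2][OH:5])cc1>>CC[S@:4](C)=[O:5].Clc1ccc([C:3]([OH:8])=[O:2])cc1`. As drawn, from left to right, this step is an oxidation of a sulfide or thiophene at sulfur by a peracid.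

Now take the changes bond by bond. S4 has no bond to oxygen on the left of the arrow; on the right, S4-O5 forms, drawn as a double bond. The peroxide link O5-O2 breaks. O5-H5 breaks as well, and H5-O8 forms, which places the hydrogen on the former carbonyl oxygen of the peracid. O2-C3 rises to a double bond, and C3-O8 drops to a single bond. The ethyl group, the methyl group, the ring and the chlorine atom keep their bonds as drawn.

The products are the sulfoxide `CC[S@:4](C)=[O:5]`, drawn with a defined configuration at S4, which now bears O5 beside its two carbon groups, and the carboxylic acid `[O:2]=[C:3]([OH:8])c1ccc(Cl)cc1`, whose hydroxyl group is made of O8 and H5.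

Gas phase, electronic energies, barriers from the separated molecules; the geometries come from B3LYP-D3(BJ)/def2-SVP. Between B3LYP-D3(BJ)/def2-SVP and ωB97M-V/def2-TZVP this step's barrier moves by +10.5 kcal/mol: from 2.5 kcal/mol to 13.0 kcal/mol. Of its class 56 steps are computed alike: for them that move has a median of +10.6 kcal/mol, and eight of ten lie between +9.7 kcal/mol and +12.2 kcal/mol: this step lies inside that span. What to allow for on a next step of this class computed alike: 1.6 kcal/mol around the barrier at B3LYP-D3(BJ)/def2-SVP with the class's median added, as in eight of ten or more of these steps. For this step too the sum came within the allowance: 13.1 kcal/mol, 0.1 kcal/mol from its barrier at ωB97M-V/def2-TZVP.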